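Five atoms make up the ring in which the bonds change, and the drawn reaction names all of them: `C=C/[CH:5]=[N+:4](\C)[CH2-:8].C/[CH:6]=[CH:9]\CC#N>>C=C[C@H:5]1[N:4](C)[CH2:8][C@@H:9](CC#N)[C@H:6]1C`. The step drawn here, read from left to right, is a 1,3-dipolar cycloaddition of an azomethine ylide to an alkene.

The ylide `C=C/[CH:5]=[N+:4](/[CH2-:8])C` offers the chain C5, N4, C8. C5 carries a vinyl group and is double-bonded to N4. N4 carries a methyl group and the formal positive charge, and C8 is a methylene end with the formal negative charge. The alkene `C/[CH:6]=[CH:9]\CC#N` offers C6 and C9, joined by a double bond. C6 carries a methyl group, and C9 carries a cyanomethyl group. The vinyl group and the cyano group are drawn alike on both sides of the arrow.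

Two new bonds are needed: C5-C6 forms and C8-C9 forms. Each carbon of the alkene meets one end of the ylide. In the same step, C5-N4 drops to a single bond and C6-C9 drops to a single bond. Reading round the new ring of the product `C=C[C@@H:5]1[C@H:6](C)[C@H:9](CC#N)[CH2:8][N:4]1C`, C5 is bonded to N4 and C6, C6 to C9, C9 to C8, and C8 back to N4. N4 ends up neutral and keeps its methyl group. The transition state in the calculation is endo, with the methyl group on C6 as the reference group.

A word on conventions comes next. The setting, unless another is named: electronic energy, B3LYP-D3(BJ)/def2-SVP, the gas phase, with a barrier measured from the complex of the two partners. Bond orders are Wiberg bond orders in the IAO basis.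

Look at C5-C6 and C8-C9, the two gaps that have to close. 2% into the stretch of the path in which the bonds change, the electronic energy at B3LYP-D3(BJ)/def2-SVP in the gas phase stands at 1.7 kcal/mol above the complex of the two partners; C5-C6 is 2.79 Å long (bond order 0.07), C8-C9 is 2.81 Å long (0.08).

Where does the transition state lie? The transition state is reached at 37% of the stretch of the path in which the bonds change.

How high is it? The calculation has a barrier of 5.6 kcal/mol above the complex of the two partners, in electronic energy at B3LYP-D3(BJ)/def2-SVP in the gas phase. Beside it stands a barrier of 6.5 kcal/mol above the complex of the two partners, in electronic energy at ωB97M-V/def2-TZVP//B3LYP-D3(BJ)/def2-SVP in the gas phase.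

Is this transition state early or late? Early or late is judged here by the bond orders: on average the two forming bonds have come 28% of their way at the transition state (early under 40%, late over 60%), which makes it early; the place on the way, in per cent of the stretch, is a second measure. The path runs in one stage.

The bonds to look at next are again C5-C6 and C8-C9. 75% into the stretch of the path in which the bonds change, the electronic energy at B3LYP-D3(BJ)/def2-SVP in the gas phase stands at 15.2 kcal/mol below the complex of the two partners; C5-C6 is 2.00 Å long (bond order 0.72), C8-C9 is 1.82 Å long (0.83).

The point at 75% of that stretch is not the path's end: its energy stands 34.7 kcal/mol above the minimum at the product end of the path. The step has a reaction energy of -49.9 kcal/mol between the minima at the two ends of the path, in electronic energy at B3LYP-D3(BJ)/def2-SVP in the gas phase. For steps of this kind the more reliable ωB97M-V/def2-TZVP puts the reaction energy about 9 kcal/mol lower than B3LYP-D3(BJ)/def2-SVP does, which would make it about -59 kcal/mol for this step.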